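`CCC/[C:4](=[N:9]\C)[O:2][c:5]1ccccc1>>CCC[C:4]([N:9](C)[c:5]1ccccc1)=[O:2]`

`C/[N:9]=[C:4](\c1ccc(Br)cc1)[O:2][c:5]1ccccc1>>C[N:9]([C:4](c1ccc(Br)cc1)=[O:2])[c:5]1ccccc1`

The two reactions drawn here belong to one class: read from left to right, each is a Chapman rearrangement.

One group is all that differs between the two reactants: C4 carries a propyl chain in the propyl member and a 4-bromophenyl ring in the 4-bromophenyl member. The rest of the drawing is shared. Each reactant is a phenyl imidate: C4 is bonded to O2 by a single bond and to N9 by a double bond. O2 carries the phenyl ring through its ring carbon C5, and N9 carries a methyl group. In both members C5-N9 forms and C5-O2 breaks. The phenyl ring passes from oxygen to nitrogen. In the same step C4-N9 drops to a single bond and O2-C4 rises to a double bond. Now the position of the changed group. It stands on C4, and C4 keeps the same three neighbours on both sides of the arrow: O2, N9 and the group. C4 is bonded directly to both atoms that trade C5, so the group sits next to the bonds that form and break, on an atom whose own two bonds to O2 and N9 change in order. In the 4-bromophenyl member the bromine sits on the ring carbon opposite the one attached to C4. The products are tertiary amides, with C4 as the carbonyl carbon and with N9 bearing the methyl group, the phenyl ring and C4.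

The energies in both media rest on the geometries optimised in the gas phase; the two barriers have one kind of zero: the reactant at its lowest located minimum; gaps of 1.0 kcal/mol or less are left uncalled; every barrier below is an electronic energy at B3LYP-D3(BJ)/def2-SVP.

The propyl member comes to a barrier of 40.9 kcal/mol in the gas phase, the 4-bromophenyl member to one of 39.7 kcal/mol: the two lie 1.2 kcal/mol apart, and the 4-bromophenyl member has the lower barrier.

For the propyl member the barrier in a conductor-like polarizable continuum model of toluene is 39.8 kcal/mol, for the 4-bromophenyl member it is 38.9 kcal/mol: 0.9 kcal/mol apart, and so too close to call.

Between the gas phase and the conductor-like model of toluene the two barriers move by -1.1 kcal/mol (the propyl member) and -0.8 kcal/mol (the 4-bromophenyl member); taken as the 4-bromophenyl member's barrier less the propyl member's, the gap is -1.2 kcal/mol in the gas phase and -0.9 kcal/mol in the conductor-like model of toluene, a move of 0.3 kcal/mol.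

With 178 pairs of 132 reactions of this class counted, a single barrier moves by a median of 1.1 kcal/mol, the gap of a pair by a median of 0.4 kcal/mol, signs left aside; eight of ten gaps keep within 0.8 kcal/mol; of the 99 pairs whose gap is called in the gas phase, the order is kept in the conductor-like model of toluene by 85, turned round by none and too close to call for 14; this pair is one of those counted.

For a further pair of this class, carry the gap over from the gas phase to the conductor-like model of toluene unchanged and allow 0.8 kcal/mol, which covers eight cases of ten; the barriers themselves move at least twice as far: 1.1 kcal/mol in the median against 0.4 kcal/mol; the 0.8 kcal/mol comes from the spread of the gaps' moves and holds nothing of the error of the continuum model.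

Here the gap moves by 0.3 kcal/mol and so lies within the 0.8 kcal/mol that eight of ten keep; the order of the two is called in the gas phase and too close to call in the conductor-like model of toluene.

How often such an estimate holds was counted on some computed cases of the class; for further cases it may hold less often.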